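What sits on the reacting atoms? In `[CH:3]#[N+:7][CH2-:5]`, C3 carries one hydrogen and a triple bond to N7, N7 bears the formal positive charge, and C5, a methylene end with the formal negative charge, is joined to N7. In `CN(c1ccccc1)[C:4]#[N:9]`, C4 is the carbon of the cyano group and N9 is its terminal nitrogen; C4 also carries an amino nitrogen, and that nitrogen bears a methyl group and a phenyl group. The product as drawn is `CN(c1ccccc1)[C:4]1=[N:9][CH2:5][N:7]=[CH:3]1`. The step drawn here, read from left to right, is a 1,3-dipolar cycloaddition of a nitrile ylide to a cyano group. Which bonds are new, then? C3-C4 forms between the hydrogen-bearing carbon and the cyano carbon, and C5-N9 forms between the methylene carbon and the terminal nitrogen. What do you get from those two bonds? You get a five-membered ring of C3, C4, N9, C5 and N7. C4-N9 drops from a triple to a double bond. The carbon at C3 and N7 are joined by a double bond in the product, and neither formal charge remains in its drawing. All barriers rest on electronic energies from B3LYP-D3(BJ)/def2-SVP; a barrier is counted from the separated molecules; the structures are the gas-phase ones throughout, and a solvent model is laid on them in single-point calculations. This step's barrier stands at 7.0 kcal/mol in the gas phase and at 9.7 kcal/mol in a conductor-like polarizable continuum model of acetonitrile, a shift of +2.7 kcal/mol with the change of medium. Looking at all 34 counted steps of this class, a median shift of +2.0 kcal/mol is found, and a span of +0.4 kcal/mol to +3.8 kcal/mol for eight of ten; this step, itself counted, lies within that span. Turning to a further step of this class, the class's rule gives that step's barrier in the conductor-like model of acetonitrile as the one in the gas phase plus 2.0 kcal/mol, the margin being 1.8 kcal/mol, the farthest that the span runs from its median; such a margin leaves the continuum model's own error aside; at 1.8 kcal/mol the margin is over half of the median's 2.0 kcal/mol: the rule says which way the barrier shifts rather than how far. For the step at hand, 7.0 kcal/mol plus 2.0 kcal/mol gives 9.0 kcal/mol, beside 9.7 kcal/mol computed in the conductor-like model of acetonitrile, so that 0.7 kcal/mol lies between the two, inside the margin; with nothing added the gap would be 2.7 kcal/mol.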